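Which groups stand on the reacting atoms? In `C[S@:5](=[O:3])[S:4][CH:9](c1ccncc1)c1ccncc1`, C9 carries H9, S4 and two 4-pyridyl rings, and S4 is bonded to S5, which holds O3 and a methyl group. In `COC(=O)C[CH:9](CC(=O)OC)[S:4][S@@:5](C)=[O:3]`, the chain from C9 through S4 and S5 to O3 is drawn alike, and C9 carries two (methoxycarbonyl)methyl groups in place of the rings, each a methylene joined to an ester group.

What must happen to these atoms? The step of the 4-pyridyl member is drawn as `C[S@:5](=[O:3])[S:4][CH:9](c1ccncc1)c1ccncc1>>C[S:5][OH:3].c1cc([C:9](c2ccncc2)=[S:4])ccn1`, and the other member runs through the same named atoms. H9-O3 forms, H9-C9 breaks and S4-S5 breaks, while C9-S4 rises to a double bond and S5-O3 drops to a single bond. At the transition state the reacting atoms form a ring of five atoms. The change between the members sits on C9 itself, an atom that loses its bond to H9.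

What should that change do? The forecaster reasoned that ring nitrogens para to the point of attachment would make the hydrogen on C9 unusually acidic. It expected both rings to delocalize what builds on C9 as the hydrogen leaves and to conjugate with the forming thiocarbonyl. It expected esters standing one carbon away from C9 to offer no such conjugation and only a weak inductive pull on the hydrogen. The forecaster concluded that the 4-pyridyl member would have the lower barrier, and it guessed a definite size for the gap.

Energies are given in electronic energy at ωB97M-V/def2-TZVP//B3LYP-D3(BJ)/def2-SVP in the gas phase, unless something else is named, and a barrier is counted from the reactant at its lowest located minimum. On the direction of the effect, the blind forecast that the 4-pyridyl member would have the lower barrier holds: the barrier in electronic energy above the reactant at its lowest located minimum at ωB97M-V/def2-TZVP//B3LYP-D3(BJ)/def2-SVP in the gas phase for the 4-pyridyl member, 23.2 kcal/mol, is lower than that for the (methoxycarbonyl)methyl member, 26.5 kcal/mol. The blind forecast of 5.0 kcal/mol for the gap by which the 4-pyridyl member would lie below the other, both barriers taken in electronic energy above the reactant at its lowest located minimum at ωB97M-V/def2-TZVP//B3LYP-D3(BJ)/def2-SVP in the gas phase, came out 1.7 kcal/mol too large, which counts as a hit.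

Between the two members of the pair, the barrier in electronic energy above the reactant at its lowest located minimum at ωB97M-V/def2-TZVP//B3LYP-D3(BJ)/def2-SVP in the gas phase of the 4-pyridyl member lies 3.3 kcal/mol below that of the (methoxycarbonyl)methyl member.

What do the two transition states look like? By bond order is meant the Wiberg bond order in the IAO basis, by charge the IAO charge, at B3LYP-D3(BJ)/def2-SVP. The changed groups stand on C9. The next bond to ask about is H9-C9, and beside it S4-S5. The two members are about the same in the share of its change in bond order that H9-C9 has made, the share of its change in bond order that S4-S5 has made, the charge on H9 and the charge on O3, all at the transition state.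

How far has the bond to O3 come? For H9-O3, the share of its change in bond order that H9-O3 has made at the transition state of the (methoxycarbonyl)methyl member, 57%, is larger than that at the transition state of the 4-pyridyl member, 51%. Within each member, the two bonds of the moving hydrogen compare directly: H9-O3 and H9-C9 are about equally far along at the transition state of the (methoxycarbonyl)methyl member, and H9-C9 and H9-O3 are about equally far along at the transition state of the 4-pyridyl member.

Where does the charge sit on the heavy atoms of the ring? At the sulfur that stays on carbon, the charge on S4 at the transition state of the (methoxycarbonyl)methyl member, -0.06 e, is more negative than that at the transition state of the 4-pyridyl member, -0.03 e. The atom C9 carries a charge of -0.24 e on C9 at the transition state of the 4-pyridyl member and a charge of -0.22 e on C9 at the transition state of the (methoxycarbonyl)methyl member. The atom S5 carries a charge of 0.74 e on S5 at the transition state of the 4-pyridyl member and a charge of 0.72 e on S5 at the transition state of the (methoxycarbonyl)methyl member.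

Where along the path do these structures stand? The transition state is central in both members.

And where does the step end? The reaction energy in electronic energy between the separate, relaxed molecules of the two sides at ωB97M-V/def2-TZVP//B3LYP-D3(BJ)/def2-SVP in the gas phase for the (methoxycarbonyl)methyl member, 18.0 kcal/mol, and that for the 4-pyridyl member, 17.6 kcal/mol, are about the same.

One comparison of the barriers remains, taken on the energies of the geometry calculation: the barrier in electronic energy above the reactant at its lowest located minimum at B3LYP-D3(BJ)/def2-SVP in the gas phase for the (methoxycarbonyl)methyl member, 16.4 kcal/mol, is higher than that for the 4-pyridyl member, 12.7 kcal/mol.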